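`COC[SiH2:8][CH2:6][C:5]#[N:2]`

The silicon atom Si8 carries two hydrogens and a methoxymethyl group, and its fourth bond goes to the methylene carbon C6. C6 in turn is joined to C5, the carbon of the cyano group, and N2 is the terminal atom of that group. The step as drawn is `COC[SiH2:8][CH2:6][C:5]#[N:2]>>COC[SiH2:8][N:2]=[C:5]=[CH2:6]`. As drawn, from left to right, this step is a 1,3 shift of silicon from carbon to nitrogen in alpha-silyl nitriles. The Si8-N2 bond forms and the Si8-C6 bond breaks. C5-N2 drops to a double bond, and C6-C5 rises to a double bond. The methoxymethyl group stays on Si8 on both sides of the arrow, and C6 ends as a terminal methylene group.

The forecaster pictured Si8 bridging C6 and N2 on its way across. The forecaster assumed that silicon would tolerate a fifth partner. It reasoned that the nitrogen lone pair would pull Si8 across. It expected Si8-N2 to lead and Si8-C6 to release only once silicon sat close to N2. The forecaster judged the product to be a little less stable than the reactant or at best comparable, and it reasoned that the transition state should be central. The forecaster argued that the energy demand would come from the bridged geometry and from breaking a strong silicon-carbon bond. It concluded that the migration would be a single concerted motion with no intermediate.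

Two conventions apply to the path. Unless something else is named, an energy here is an electronic energy at B3LYP-D3(BJ)/def2-SVP in the gas phase and a barrier is counted from the minimum at the reactant end of the path. Likewise, the bond orders are of Wiberg's kind, in the IAO basis.

Where does the transition state lie? The transition state is reached at 40% of the stretch of the path in which the bonds change. At that point the atom to follow is Si8: 40% of the way along the stretch of the path in which the bonds change, the electronic energy at B3LYP-D3(BJ)/def2-SVP in the gas phase lies 52.8 kcal/mol above the minimum at the reactant end of the path; Si8-N2 measures 2.26 Å (bond order 0.21), Si8-C6 measures 2.39 Å (0.27). The blind forecast that the transition state would be central holds: the two forming and breaking bonds have made 47% of their change in bond order at the transition state, on average: by that measure (under 40% early, over 60% late) it is central; where it lies on the way, in per cent of the stretch, is another measure.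

Do the two bonds at Si8 change together or one after the other? The blind forecast that Si8-N2 would change before Si8-C6 along the path has the numbers leaning against it: they put Si8-C6 ahead, though not by enough on every measure for a firm call. Si8-C6 reaches half of its change at 32% of the stretch of the path in which the bonds change, and Si8-N2 reaches half of its change at 52% of that stretch.

Now the shape of the profile. The blind forecast that the path would run in one stage holds: the path runs in one stage.

For the height of the climb, the calculation arrives at a barrier that comes to 50.0 kcal/mol above the minimum at the reactant end of the path, in electronic energy at ωB97M-V/def2-TZVP//B3LYP-D3(BJ)/def2-SVP in the gas phase. Beside it stands a barrier that comes to 52.8 kcal/mol above the minimum at the reactant end of the path, in electronic energy at B3LYP-D3(BJ)/def2-SVP in the gas phase. The blind forecast of 33.0 kcal/mol for the barrier in electronic energy above the minimum at the reactant end of the path at B3LYP-D3(BJ)/def2-SVP in the gas phase was 19.8 kcal/mol too low.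

Along the stretch Si8 remains the atom to follow: 100% of the way along the stretch of the path in which the bonds change, the electronic energy at B3LYP-D3(BJ)/def2-SVP in the gas phase lies 14.2 kcal/mol above the minimum at the reactant end of the path; Si8-N2 measures 1.80 Å (bond order 0.75), Si8-C6 measures 3.48 Å (0.03). From the point at 100% of that stretch the energy has 6.1 kcal/mol yet to fall to the minimum at the product end of the path. The calculation gives an 8.1 kcal/mol reaction energy between the minima at the two ends of the path, in electronic energy at B3LYP-D3(BJ)/def2-SVP in the gas phase.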